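The forecaster could see the structures of the step and what was asked: `CC(=O)N(C)c1cccc[c:6]1[N+:9]#[C-:8]>>CC(=O)N(C)c1cccc[c:6]1[C:8]#[N:9]`. It could see no number of the calculation, neither an energy nor a length nor a bond order. As drawn, from left to right, this step is a rearrangement of an isocyanide to a nitrile. The ring is a six-membered ring of carbon atoms. On the left, C6 carries the isocyanide group through N9, and C8 is the terminal carbon of that group. As drawn, N9 bears a formal positive charge and C8 a formal negative charge. The ring carbon next to C6 carries an amide nitrogen, which also bears a methyl group and an acetyl group. In the step, C6-C8 forms and C6-N9 breaks, while C8 and N9 stay bonded to each other.

The forecaster pictured a saddle point in which C6 bridges C8 and N9 side-on. It reasoned that such a bridge would give up much of the old bond before the new one is well formed, and that this would be costly. The forecaster thought the aryl ring would help a little, since its pi system should spread out the partial positive character on C6. The forecaster expected the neighbouring amide nitrogen to lower the barrier a touch further. The forecaster thought the acetyl group would draw away much of that nitrogen's lone pair, so that this effect should stay small. The forecaster concluded that these effects would trim the cost slightly. The forecaster judged that the symmetry of the bridge would make the two partial bonds similar, with C6-C8 slightly the longer. The forecaster also judged that the bridged form would be central on the path.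

The calculation now takes up the same questions, starting with the shape of the path. The path runs in one stage. Its crest carries a single imaginary frequency of 385i cm-1. Of the stretching of the two forming and breaking bonds in the imaginary mode, C6-N9 makes up 82%.

How high is that crest, and how much energy does the whole step release? What follows is electronic energy at ωB97M-V/def2-TZVP on geometries from B3LYP-D3(BJ)/def2-SVP in the gas phase wherever nothing else is named, with each barrier counted from the reactant at its lowest located minimum. For the step as a whole, the calculation arrives at a reaction energy of -19.7 kcal/mol in electronic energy between the separate, relaxed molecules of the two sides at ωB97M-V/def2-TZVP//B3LYP-D3(BJ)/def2-SVP in the gas phase. Keeping the structures of the saddle point and of the minima on both sides as B3LYP-D3(BJ)/def2-SVP gave them, the barrier in electronic energy above the reactant at its lowest located minimum in the gas phase is 41.1 kcal/mol at B3LYP-D3(BJ)/def2-SVP, 37.0 kcal/mol at M06-2X/6-31G(d), 37.6 kcal/mol at ωB97X-D/6-311+G(d,p), 41.0 kcal/mol at ωB97X-D/def2-SVP and 36.3 kcal/mol at ωB97M-V/def2-TZVP. The blind forecast of 37.0 kcal/mol for the barrier in electronic energy above the reactant at its lowest located minimum at ωB97M-V/def2-TZVP//B3LYP-D3(BJ)/def2-SVP in the gas phase was 0.7 kcal/mol too high, which counts as a hit.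

The geometry comes next, beginning with the old bond to nitrogen. The path sets out with C6-N9 measuring 1.38 Å at the reactant end of the path. At the crest the computed structure has C6-N9 measuring 1.78 Å at the transition state. The forecast of 1.78 Å for C6-N9 was exactly right, which counts as a hit. The new bond to carbon ends with C6-C8 measuring 1.43 Å at the product end of the path. The optimised saddle has C6-C8 measuring 1.63 Å at the transition state. The forecast of 1.84 Å for C6-C8 was 0.21 Å too long.

Lengths leave open how far each bond has changed, and bond orders speak to that. Charges are IAO charges and bond orders are Wiberg bond orders in the IAO basis, at B3LYP-D3(BJ)/def2-SVP. The computed structure carries a C6-C8 bond order of 0.69 at the transition state and a C6-N9 bond order of 0.45. C6-C8 has covered 63% of the way to its product bond order. C6-N9 has covered 59% of the way to its product bond order. The pair of bonds has a synchronicity of 0.97 at the transition state. The two forming and breaking bonds have made 61% of their change in bond order on average at the transition state. The blind forecast that the transition state would be central does not hold: the transition state is late.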